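`[H]/N=[C-:9]/[NH+:6]=[CH2:4].C[CH3:1]`

C9-H1 and C4-C1 have to be made and C1-H1 has to be broken in this reaction: `[H]/N=[C-:9]/[NH+:6]=[CH2:4].C[CH3:1]>>[H]/N=[CH:9]/[NH:6][CH2:4][CH2:1]C`.

The class of this step gathers steps that start from two molecules, drawn from a public data set and recomputed at one level, in each of which, as here, a carbon-carbon bond forms, a carbon-hydrogen bond forms, a carbon-hydrogen bond breaks and a carbon-nitrogen double bond becomes a single bond. Of a structure only the changing bonds, and which of them have an atom in common, decide on membership; 9 non-hydrogen atoms is the largest member's size.

What are the two molecules? One is ethane, two carbons joined by a single bond, with C1 as one of them and H1 as one of the three hydrogens on C1. The other is an open chain of four non-hydrogen atoms. At one end stands a nitrogen bearing one hydrogen, double-bonded to C9. C9 bears no hydrogen and has a formal negative charge. N6, singly bonded to C9, bears one hydrogen and has a formal positive charge. C4, a methylene end, is double-bonded to N6.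

Which atoms do the changes have in common? H1 is common to two of them: C1-H1 breaks and C9-H1 forms in the same step. C1 is common to C1-H1 and C4-C1. C4 is common to C4-C1 and C4-N6, and C4-N6 drops to a single bond.

What is new in the product? The two molecules have become one, with C9-H1 and C4-C1 as its new bonds. C9 now bears the former H1 and has no formal charge, and N6 has none either. The two carbons of ethane stand on C4, which makes a chain of three carbons on N6.

In this class two molecules meet at the saddle point; level, geometries and harmonic frequencies: B3LYP-D3(BJ)/def2-SVP; ideal gases, 298.15 K, 1 atm each; barriers count from the separated molecules. From electronic to Gibbs free energy a barrier adds three changes: zero-point energy, thermal enthalpy, and entropy times minus the temperature. In free energy the barrier of this step reads 27.8 kcal/mol, in electronic energy 19.5 kcal/mol: they differ by the correction, +8.3 kcal/mol. +10.4 kcal/mol is the entropy term by itself: where two molecules moved and turned freely, one unit does so at the saddle point, and the rest has become vibration. 47 steps of the class are counted: their median correction is +9.7 kcal/mol, and four of five run from +8.0 kcal/mol to +11.7 kcal/mol; this step's correction lies inside that range. To estimate a further step of this class, add 9.7 kcal/mol to its electronic barrier and expect to be within 2.0 kcal/mol, as for at least four in five counted steps. Here: 19.5 kcal/mol plus 9.7 kcal/mol makes 29.2 kcal/mol, against 27.8 kcal/mol computed: 1.4 kcal/mol apart, inside the margin.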